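Which bonds change in the step `C1CC1[NH2+:7][BH3-:9].C1CC([N:3]=[CH2:1])C1>>C1CC1[NH:7][BH2:9].C1CC([NH:3][CH3:1])C1`, and how high is its barrier? As drawn, from left to right, this step is a transfer of two hydrogens from an amine borane to an imine. H7-N3 and H9-C1 have to be made, and H7-N7 and B9-H9 have to be broken. The amine borane carries a three-membered carbon ring on N7. This nitrogen holds two hydrogens, H7 among them, and bears a formal positive charge. Its neighbour B9 holds three hydrogens, H9 among them, and bears a formal negative charge. The imine carries a four-membered carbon ring on N3, and C1 is a methylene end, joined to N3 by a double bond. The hydrogen on nitrogen, H7, ends on the imine nitrogen N3, and the hydrogen on boron, H9, ends on the imine carbon C1. C1-N3 drops to a single bond. New in the products are a secondary amine, in which N3 bears the former H7 and C1 is a methyl carbon bearing the former H9, and an uncharged molecule in which N7 bears one hydrogen and B9 two. Both barriers start from the separated molecules; B3LYP-D3(BJ)/def2-SVP, gas phase, is the level of geometries, harmonic frequencies and energies alike; in this class two molecules meet at the saddle point. No vibration is ever at rest; what all of them keep at absolute zero is the zero-point energy, and its change enters the barrier. The electronic barrier of this step, 4.5 kcal/mol, becomes 2.6 kcal/mol with zero-point energy: the correction amounts to -1.9 kcal/mol. The median of the corrections over 113 counted steps of this class is -1.4 kcal/mol; between -1.9 kcal/mol and -0.8 kcal/mol lie four of five; the step told here lies at the lower end of that range. The rule to carry over: electronic barrier less 1.4 kcal/mol gives the barrier with zero-point energy, within 0.6 kcal/mol for at least four in five counted steps. The rule's answer for this step is 3.1 kcal/mol, the calculated barrier 2.6 kcal/mol; they part by 0.5 kcal/mol: inside the margin. B3LYP-D3(BJ)/def2-SVP puts this step's electronic barrier too low: on the same geometries ωB97M-V/def2-TZVP gives 12.5 kcal/mol.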